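Question: for the cleavage `N=[C:7]1[CH2:6][C:3](=O)[CH2:5]1>>O=[C:3]=[CH2:6].N=[C:7]=[CH2:5]`, describe from the structures which bonds change, then follow the reaction along its path and give the position of the transition state, the order of the bond changes and the barrier.

Answer. The reactant `N=[C:7]1[CH2:6][C:3](=O)[CH2:5]1` is a ring of four carbon atoms. C3 bears the oxygen of a carbonyl group, and C7, on the opposite corner, bears the nitrogen of an imine group. The two remaining corners, C5 and C6, are methylene groups, and each of them is bonded to both C3 and C7. Every ring bond therefore joins a methylene carbon to a carbon that carries a double bond to a heteroatom pointing out of the ring.

The products are `O=[C:3]=[CH2:6]` and `N=[C:7]=[CH2:5]`. Reading the labels across the arrow, C6 stays with the carbonyl carbon C3, and C5 stays with the imine carbon C7. For that to happen, C6-C7 breaks and C5-C3 breaks. These two bonds lie opposite each other in the ring. The other two ring bonds survive: C6-C3 rises to a double bond, and C5-C7 rises to a double bond. All four reacting atoms are the ring atoms themselves, so the transition state is a ring of four atoms.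

The two breaking bonds are of different kinds. C6-C7 ends on the imine carbon, while C5-C3 ends on the carbonyl carbon. This leaves three questions. Do the two bonds break together or one after the other, and if one after the other, which goes first? Where on the path does the transition state lie? How high is the barrier?

Two conventions are needed for what comes next. For the bonds, by bond order is meant the Wiberg bond order in the IAO basis, by charge the IAO charge. For the energies, unless something else is named, an energy here is an electronic energy at B3LYP-D3(BJ)/def2-SVP in the gas phase, and a barrier is counted from the minimum at the reactant end of the path.

Start at the reactant end and look at the lengths of the two bonds that are to break. The calculation finds that at 1% of the stretch of the path in which the bonds change the electronic energy at B3LYP-D3(BJ)/def2-SVP in the gas phase is 13.6 kcal/mol above the minimum at the reactant end of the path, with C6-C7 at 1.70 Å (bond order 0.88), C5-C3 at 1.54 Å (0.94).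

The next thing to look at is how the two cleavages are placed relative to each other on the way across. As for the sequence, along the path C6-C7 changes before C5-C3. In detail, C6-C7 reaches half of its change at 37% of the stretch of the path in which the bonds change, and C5-C3 reaches half of its change at 69% of that stretch.

Now the saddle point itself. According to the calculation, the transition state lies at 56% of that stretch.

Then go to the product end and look at the same two distances again, to see what is left of the ring. There, at 98% of the stretch of the path in which the bonds change the electronic energy at B3LYP-D3(BJ)/def2-SVP in the gas phase is 33.6 kcal/mol above the minimum at the reactant end of the path, with C6-C7 at 2.97 Å (bond order 0.01), C5-C3 at 2.41 Å (0.10).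

What remains is the height of the climb. The calculation gives a barrier of 47.1 kcal/mol in electronic energy above the minimum at the reactant end of the path at B3LYP-D3(BJ)/def2-SVP in the gas phase. On the same geometries, the second method gives a barrier of 51.6 kcal/mol in electronic energy above the minimum at the reactant end of the path at ωB97M-V/def2-TZVP//B3LYP-D3(BJ)/def2-SVP in the gas phase.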